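Notes for later, on the furyl compound `CO[C:2](=[CH2:9])[O:7][CH2:3]/[CH:8]=[CH:1]/c1ccco1`. C2 carries a methoxy group and a double bond to the terminal methylene C9, and O7 ties C2 to the allyl chain. That chain runs from the methylene C3 to C8 and on to C1, with the double bond between C8 and C1 drawn trans. C1 bears the furan ring, attached through the ring carbon next to the ring oxygen.

Written out with labels, the change is `CO[C:2](=[CH2:9])[O:7][CH2:3]/[CH:8]=[CH:1]/c1ccco1>>CO[C:2]([CH2:9][C@H:1](c1ccco1)[CH:8]=[CH2:3])=[O:7]`. C9-C1 forms and O7-C3 breaks. C2-O7 rises to a double bond and C3-C8 rises to a double bond, while C9-C2 drops to a single bond and C8-C1 drops to a single bond. The product is an ester whose chain reaches C1 through C9, and C1 ends up holding the furan ring and a vinyl group.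

Both paths change those same bonds. They go by different names: the reacting atoms form a ring of six atoms, a boat on one path and a chair on the other. The boat path is drawn leading to `[CH2:3]=[CH:8][C@H:1]([CH2:9][C:2](=[O:7])OC)c1ccco1` and the chair path to `[CH2:3]=[CH:8][C@@H:1]([CH2:9][C:2](=[O:7])OC)c1ccco1`, but these are mirror images, and each path gives both.

The forecaster reasoned that the boat would eclipse the partial bonds and the substituents at opposite ends of the array. It thought that the chair would stagger them and give the new carbon-carbon bond a relaxed geometry. The forecaster expected the furyl group to take a pseudo-equatorial position in the chair. In the boat that group would have to sit flagpole-like or press against C9 and the methoxy group. The forecaster judged that the trans double bond would add no penalty to the chair. The forecaster expected that the chair path would have the clearly lower barrier, and it guessed the size of that gap from open-chain systems with one aryl group.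

Unless something else is named, an energy here is an electronic energy at ωB97M-V/def2-TZVP on geometries from B3LYP-D3(BJ)/def2-SVP in the gas phase, and a barrier is counted from the reactant at its lowest located minimum. Now the two barriers: the blind forecast that the chair path would have the lower barrier holds: the barrier in electronic energy above the reactant at its lowest located minimum at ωB97M-V/def2-TZVP//B3LYP-D3(BJ)/def2-SVP in the gas phase on the boat path, 27.5 kcal/mol, is higher than that on the chair path, 25.8 kcal/mol. The blind forecast of 4.0 kcal/mol for the gap by which the chair path would lie below the other, both barriers taken in electronic energy above the reactant at its lowest located minimum at ωB97M-V/def2-TZVP//B3LYP-D3(BJ)/def2-SVP in the gas phase, came out 2.3 kcal/mol too large. As one figure, the barrier in electronic energy above the reactant at its lowest located minimum at ωB97M-V/def2-TZVP//B3LYP-D3(BJ)/def2-SVP in the gas phase of the chair path lies 1.7 kcal/mol below that of the boat path. The chair path is favoured over the boat path, of the paths computed.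

How far along is each saddle point, and what are the two main bonds doing there? The bond orders are of Wiberg's kind, in the IAO basis and the charges are IAO charges, at B3LYP-D3(BJ)/def2-SVP. The transition state is early in both paths. Bond by bond, at the boat transition state, O7-C3 is further along than C9-C1, and O7-C3 is further along than C9-C1 at the chair transition state. Setting the saddle points next to each other, the two paths are about the same in the share of its change in bond order that C9-C1 has made, the share of its change in bond order that O7-C3 has made, the charge on C9, the charge on O7, the charge on C3 and the charge on C1, all at the transition state.

Past the saddle points lies the same racemic product, so the gap between the two reaction energies that follow can only come from the conformers computed. The boat path has a reaction energy of -30.7 kcal/mol in electronic energy between the separate, relaxed molecules of the two sides at ωB97M-V/def2-TZVP//B3LYP-D3(BJ)/def2-SVP in the gas phase on the boat path. The chair path has a reaction energy of -31.7 kcal/mol in electronic energy between the separate, relaxed molecules of the two sides at ωB97M-V/def2-TZVP//B3LYP-D3(BJ)/def2-SVP in the gas phase on the chair path.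

Going back to the method behind the geometries, the barrier in electronic energy above the reactant at its lowest located minimum at B3LYP-D3(BJ)/def2-SVP in the gas phase on the chair path, 20.3 kcal/mol, is lower than that on the boat path, 21.6 kcal/mol.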